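Which bonds have to be made and broken in `C[C:1]#[N+:5][CH-:4]/[CH:2]=[C:9](/Cl)[CH3:8]>>C/[CH:1]=[N:5]/[CH:4]=[CH:2]\[C:9](Cl)=[CH2:8]`?

H8-C1 forms and H8-C8 breaks. As drawn, from left to right, this step is a [1,6] shift of hydrogen from a methyl group, cis to the dipole on the far carbon of the vinyl group, to the nitrile carbon of a C-vinyl nitrile ylide, giving a 2-azatriene. On the left stands the nitrile ylide. C1 carries a methyl group and a triple bond to N5, which bears the positive charge. The negative charge lies on C4, which carries one hydrogen and is bonded to C2. C2 is doubly bonded to C9, and C9 carries a chlorine atom and the methyl carbon C8, one of whose three hydrogens is H8. The atoms N5, C4, C2 and C9 link C1 to C8. On the right stands the product, uncharged as drawn. C1 now carries the former H8 and a double bond to N5, and C8 is a methylene end. C8-C9 rises to a double bond, C2-C4 rises to a double bond, and C9-C2 drops to a single bond.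

A reaction energy is the difference between the reactant and the product, each at its lowest located minimum; the energies are electronic, in the gas phase; the two levels differ in how the energy is computed, not in the structures: the geometries are those of B3LYP-D3(BJ)/def2-SVP. From B3LYP-D3(BJ)/def2-SVP to ωB97M-V/def2-TZVP this step's reaction energy goes from -17.9 kcal/mol to -22.7 kcal/mol; the shift is -4.8 kcal/mol. Over 166 counted steps of this class, the same change of level shifts the reaction energy by -4.0 kcal/mol in the median, by -5.5 kcal/mol to -2.6 kcal/mol in eight of ten; this step, one of those counted, lies inside that span. For a further step of this class, the class's rule gives that step's reaction energy at ωB97M-V/def2-TZVP as the one at B3LYP-D3(BJ)/def2-SVP less 4.0 kcal/mol, usually to within 1.5 kcal/mol (how far that span reaches from its median); that margin is on the change of level alone. For this step the rule yields -17.9 kcal/mol less 4.0 kcal/mol, that is -21.9 kcal/mol, where ωB97M-V/def2-TZVP gives -22.7 kcal/mol; the two values lie 0.8 kcal/mol apart, inside the margin; without the median shift the two values lie 4.8 kcal/mol apart.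

How often such an estimate holds was counted on some computed cases of the class; for further cases it may hold less often.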